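How far along its path does the saddle point of this step lie, and does this step go with the rest of its class?

Take the groups on the reacting atoms straight from the drawing: `O=[S@:8]1[O:1][CH2:4][CH:5]=[CH:3][C@H:2]1c1cccc(Cl)c1>>O=[S:8]=[O:1].Clc1cccc(/[CH:2]=[CH:3]/[CH:5]=[CH2:4])c1`. On the left stands one molecule, a six-membered ring made of S8, O1, C4, C5, C3 and C2. S8 carries, beyond its two ring bonds, an unlabelled oxygen outside the ring, joined to it by a double bond. O1 sits between S8 and C4. C4 is a methylene group, bonded to O1 on one side and to C5 on the other. C5 and C3 each carry one hydrogen, and the ring's one carbon-carbon double bond joins them. C2 stands between C3 and S8 and carries one hydrogen and a meta-chlorophenyl group. The chlorine sits on the benzene ring, and no reacting atom bears it directly. C2 and S8 are both drawn as stereocentres. On the right stand two molecules: sulfur dioxide, made of S8, O1 and the unlabelled oxygen, and an open chain running C2, C3, C5, C4, with the meta-chlorophenyl group still on C2 and a methylene end at C4. The double bond between C2 and C3 is drawn trans.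

The step drawn here, read from left to right, is a retro-hetero-Diels-Alder loss of sulfur dioxide from a sultine to a diene.

Now walk round the ring and see what has to change. Two bonds break: C2-S8 and C4-O1. No pair of atoms gains a bond that it lacked on the left. O1 stays on S8, and the four carbons stay joined as a chain. C2-C3 rises to a double bond. C5-C4 rises to a double bond. O1-S8 rises to a double bond. C3-C5 drops to a single bond. At the saddle point the reacting atoms form a ring of six atoms, endo. The question for the path is how far C2-S8 and C4-O1 have come at the top of the climb.

A bond's progress is the share made of its change in Wiberg bond order from end to end of the path; the energies, electronic, in the gas phase, at B3LYP-D3(BJ)/def2-SVP, count from the minimum at the reactant end of the path. This step's barrier is 18.3 kcal/mol and its reaction energy +6.0 kcal/mol. At the saddle point C2-S8 measures 2.37 Å (bond order 0.34) and C4-O1 measures 1.89 Å (bond order 0.46). On the mean the two breaking bonds have come 56% of their way at the saddle point; the 134 steps of its class computed alike show a median of 55%, eight of ten between 52% and 57%: this step lies at the upper edge of that span, within a point of its end. Of these steps the half with a reaction energy of +6.8 kcal/mol or under has its saddle points at a median of 54%, the other half at 56%: in this class the bonds have come less far at the saddle points of the less uphill steps; this step is of the less uphill half. Three classes, computed alike and ordered by their median reaction energies, each with that median and, behind it, the median of how far the bonds have come at its saddle points: 3,898 steps of the kind a Diels-Alder reaction: -35.0 kcal/mol, 35%; 32 steps of the kind a cycloreversion of a primary ozonide to a carbonyl oxide and a carbonyl compound: -10.1 kcal/mol, 54%; this step's own class, 134 steps: +6.8 kcal/mol, 55%. On a next step of this step's class allow for 3 points to either side of the class's median: eight of ten or more of its steps lie within that; less far the less uphill that next step is.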